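Which groups sit on the reacting atoms of `CC[C:9](C)=[C:6]=O.Fc1cc(F)cc([CH:4]=[O:8])c1>>CC[C@@:9]1(C)[C:6](=O)[O:8][C@H:4]1c1cc(F)cc(F)c1`? 

The step drawn here, read from left to right, is a [2+2] cycloaddition of a ketene with a carbonyl compound to a beta-lactone.

What does the ketene bring? In `CC[C:9](C)=[C:6]=O`, C9 is double-bonded to C6, and C6 is double-bonded to an unlabelled oxygen. C9 carries an ethyl group and a methyl group and has no hydrogen. C6 bears no group at all: its two neighbours are C9 and that oxygen.

What does the aldehyde bring? In `Fc1cc(F)cc([CH:4]=[O:8])c1`, C4 is double-bonded to O8 and carries one hydrogen and a phenyl ring. That ring has a fluorine on each of the two positions meta to C4. O8 has C4 as its one neighbour.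

Which bonds change, and between which atoms? Two bonds form, each joining one molecule to the other. C9-C4 forms between the ketene carbon with the two alkyl groups and the aldehyde carbon. C6-O8 forms between the central ketene carbon and the aldehyde oxygen. In the same step, C9-C6 drops to a single bond and C4-O8 drops to a single bond. The double bond from C6 to the unlabelled oxygen stands on both sides of the arrow.

What is new in the product? The molecule `CC[C@@:9]1(C)[C:6](=O)[O:8][C@H:4]1c1cc(F)cc(F)c1` holds a four-membered ring with one oxygen in it. C9 now bears the ethyl group, the methyl group, C6 and C4. C4 bears its hydrogen, the difluorophenyl ring, O8 and C9. C6 bears C9, O8 and its double-bonded oxygen.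

Barriers from the separated molecules, in electronic energy, in the gas phase, on geometries optimised at B3LYP-D3(BJ)/def2-SVP. Between B3LYP-D3(BJ)/def2-SVP and B3LYP-D3(BJ)/def2-TZVP this step's barrier moves by +3.7 kcal/mol: from 20.0 kcal/mol to 23.7 kcal/mol. Over 357 steps of the class, computed alike, that change has a median of +3.0 kcal/mol; its middle eight tenths run from +2.2 kcal/mol to +4.1 kcal/mol: this step lies inside that span. For a next step of this class computed alike: add the class's median to the barrier at B3LYP-D3(BJ)/def2-SVP and allow for 1.1 kcal/mol: so near the sum came to the barrier at B3LYP-D3(BJ)/def2-TZVP in eight of ten or more of these steps. For this step the sum is 23.0 kcal/mol and the barrier at B3LYP-D3(BJ)/def2-TZVP 23.7 kcal/mol: 0.7 kcal/mol apart, within the allowance.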